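What has to happen to the bonds in `C[C:8](C)=[CH:9][CH2:7][O:4][S@@:2](=O)c1ccc([N+](=O)[O-])cc1>>C[C:8](C)([CH:9]=[CH2:7])[S@:2](=O)(c1ccc([N+](=O)[O-])cc1)=[O:4]`, and how large is the barrier of this step?

The bond to make is C8-S2 and the bond to break is C7-O4. The step drawn here, read from left to right, is a [2,3] rearrangement of an allyl sulfinate to an allyl sulfone.

Take the reactant from its sulfur. S2 carries three groups: a doubly bonded oxygen, a benzene ring with a nitro group para to S2, and O4. O4 links S2 to C7, a methylene carbon. C7 is bonded to C9, a carbon with one hydrogen, and C9 is joined to C8 by the one carbon-carbon double bond of the allyl unit. C8 carries two methyl groups and no hydrogen.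

C8-S2 joins the sulfur to the carbon that bears the two methyl groups. C7-O4 is lost, and O4-S2 rises to a double bond. In the carbon chain, C9-C7 rises to a double bond and C8-C9 drops to a single bond. At the saddle point S2, O4, C7, C9 and C8 form a ring of five atoms. In the product `[CH2:7]=[CH:9][C:8](C)(C)[S:2](=O)(=[O:4])c1ccc([N+](=O)[O-])cc1`, S2 bears two doubly bonded oxygens, the aryl ring and C8. C8 is a carbon with no hydrogen that bears S2, C9 and both methyl groups, and C7 ends the chain as a terminal methylene.

B3LYP-D3(BJ)/def2-SVP, gas phase, for energies, geometries and harmonic frequencies alike; in this class one molecule passes through the saddle point, and both barriers count from the reactant at its lowest located minimum. The zero-point energy is the vibrational energy left at absolute zero; the saddle point's share less the starting point's is added to the electronic barrier. In electronic energy the barrier is 29.8 kcal/mol, with zero-point energy 28.4 kcal/mol: this step's correction comes to -1.4 kcal/mol. In the 48 steps counted for this class the median correction is -1.1 kcal/mol, four in five from -1.4 kcal/mol to -0.9 kcal/mol; this step's correction lies at the lower end of that range. With 1.1 kcal/mol taken off, the electronic barrier met the barrier with zero-point energy within 0.3 kcal/mol in at least four of five counted steps; the same serves for a further step of the class. The rule's answer for this step is 28.7 kcal/mol, the calculated barrier 28.4 kcal/mol; they part by 0.3 kcal/mol: inside the margin.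

How often such an estimate holds was counted on some computed cases of the class; for further cases it may hold less often.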